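`CS(=O)(=O)[N:7]=[N+:9]=[N-:2].CS(=O)(=O)/[CH:1]=[CH:3]/C`

Let us start with the ring on the board: at the saddle point the reacting atoms N7, N9, N2, C1 and C3 form a ring of five atoms, in the reaction `CS(=O)(=O)[N:7]=[N+:9]=[N-:2].CS(=O)(=O)/[CH:1]=[CH:3]/C>>CS(=O)(=O)[N:7]1[N:9]=[N:2][C@@H:1](S(C)(=O)=O)[C@@H:3]1C`.

As drawn, from left to right, this step is a 1,3-dipolar cycloaddition of an azide to an alkene.

Reading the drawing, we see the terminal nitrogen N2 of the azide reach C1, the alkene carbon that carries the sulfonyl group. At the other end of the azide, N7, which carries a sulfonyl group of its own, reaches C3, the alkene carbon that carries the methyl group. Two bonds form, N7-C3 and N2-C1. N7-N9 drops to a single bond, and C3-C1 drops to a single bond.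

We take the saddle point and the minima on both sides as optimised at B3LYP-D3(BJ)/def2-SVP, and every other level we try is a single point on those structures. Two questions stay open on the board. How high is this saddle point above the separated molecules, and how far does that number differ from one level to the next?

Before we write any energy, we fix the convention. Unless something else is named, an energy here is an electronic energy at B3LYP-D3(BJ)/def2-SVP in the gas phase and a barrier is counted from the separated molecules.

The calculation gives a 7.2 kcal/mol barrier above the separated molecules, in electronic energy at B3LYP-D3(BJ)/def2-SVP in the gas phase. For the step as a whole we note a reaction energy that comes to -33.1 kcal/mol between the separate, relaxed molecules of the two sides, in electronic energy at B3LYP-D3(BJ)/def2-SVP in the gas phase.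

Now we keep this basis set and strike out the dispersion term. That single point gives an 18.2 kcal/mol barrier above the separated molecules, in electronic energy at B3LYP/def2-SVP//B3LYP-D3(BJ)/def2-SVP in the gas phase. Beside it we write a reaction energy that comes to -22.4 kcal/mol between the separate, relaxed molecules of the two sides, in electronic energy at B3LYP/def2-SVP//B3LYP-D3(BJ)/def2-SVP in the gas phase. At B3LYP-D3(BJ)/def2-SVP, in electronic energy, the D3(BJ) dispersion term lowers the barrier, counted from the separated molecules, by 11.0 kcal/mol.

Next we restore the dispersion term and change the basis set. Here we find an 8.0 kcal/mol barrier above the separated molecules, in electronic energy at B3LYP-D3(BJ)/6-31G(d)//B3LYP-D3(BJ)/def2-SVP in the gas phase. For the whole step we write a reaction energy that comes to -31.5 kcal/mol between the separate, relaxed molecules of the two sides, in electronic energy at B3LYP-D3(BJ)/6-31G(d)//B3LYP-D3(BJ)/def2-SVP in the gas phase. With B3LYP-D3(BJ)/def2-SVP as the reference, B3LYP-D3(BJ)/6-31G(d)//B3LYP-D3(BJ)/def2-SVP moves the barrier, counted from the separated molecules, by no more than 0.8 kcal/mol, in electronic energy in the gas phase: the two values count as about the same.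

We stay on that basis set and change the functional. This single point yields a 13.5 kcal/mol barrier above the separated molecules, in electronic energy at M06-2X/6-31G(d)//B3LYP-D3(BJ)/def2-SVP in the gas phase. Next to it goes a reaction energy that comes to -36.0 kcal/mol between the separate, relaxed molecules of the two sides, in electronic energy at M06-2X/6-31G(d)//B3LYP-D3(BJ)/def2-SVP in the gas phase. With B3LYP-D3(BJ)/def2-SVP as the reference, M06-2X/6-31G(d)//B3LYP-D3(BJ)/def2-SVP gives a barrier, counted from the separated molecules, that is 6.3 kcal/mol higher, in electronic energy in the gas phase.

Now we return to the basis set of the optimisation, with another functional. On the board goes a 13.0 kcal/mol barrier above the separated molecules, in electronic energy at ωB97X-D/def2-SVP//B3LYP-D3(BJ)/def2-SVP in the gas phase. The whole step comes out with a reaction energy that comes to -37.9 kcal/mol between the separate, relaxed molecules of the two sides, in electronic energy at ωB97X-D/def2-SVP//B3LYP-D3(BJ)/def2-SVP in the gas phase. With B3LYP-D3(BJ)/def2-SVP as the reference, ωB97X-D/def2-SVP//B3LYP-D3(BJ)/def2-SVP gives a barrier, counted from the separated molecules, that is 5.8 kcal/mol higher, in electronic energy in the gas phase.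

Last, we change functional and basis set at once. This single point gives us a 16.7 kcal/mol barrier above the separated molecules, in electronic energy at ωB97M-V/def2-TZVP//B3LYP-D3(BJ)/def2-SVP in the gas phase. Under it we write a reaction energy that comes to -31.1 kcal/mol between the separate, relaxed molecules of the two sides, in electronic energy at ωB97M-V/def2-TZVP//B3LYP-D3(BJ)/def2-SVP in the gas phase. With B3LYP-D3(BJ)/def2-SVP as the reference, ωB97M-V/def2-TZVP//B3LYP-D3(BJ)/def2-SVP gives a barrier, counted from the separated molecules, that is 9.5 kcal/mol higher, in electronic energy in the gas phase.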